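Let us start with what stands on the board. The hydrogen member is `C[C:2](=O)[CH2:6][C:3](=[O:5])[NH2:4]`, a chain in which the methylene carbon C6 is flanked by two carbonyl carbons: C2, which carries a methyl group and its own oxygen, and C3, which carries O5 and the amide nitrogen N4. The amino member, `C[C:2](=O)[CH:6](N)[C:3](=[O:5])[NH2:4]`, is the same chain with an amino group in place of one hydrogen on C6. Nothing else differs.

What has to happen is written as `C[C:2](=O)[CH2:6][C:3](=[O:5])[NH2:4]>>[O:5]=[C:3]=[CH2:6].C[C:2](=O)[NH2:4]`. The bond C2-N4 forms. The bond C6-C2 breaks. The bond C3-N4 breaks. The four atoms C2, C6, C3 and N4 make up the ring of the transition state, and the products are an acetamide and a ketene whose terminal carbon is C6. The bond C6-C3 rises to a double bond. The varied group therefore sits directly on a reacting atom, one that gives up a bond.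

What would one expect from the structures alone? The forecaster reasoned that C6 takes on carbanion-like character as it departs from C2. It argued that the lone pair of an amino group next to that developing charge should repel it, and that the forming ketene could relieve this only weakly. The forecaster thought that the amino group would also settle the reactant and make C2 a poorer target for N4. Any weakening of the bond that breaks at C6 was expected to come too far down the path to help. From this the forecaster concluded that the amino member should have the harder climb.

Now we need energies, and the convention comes with them: barriers are counted from the minimum at the reactant end of the path; unless something else is named they are given in electronic energy, in the gas phase, at ωB97M-V/def2-TZVP//B3LYP-D3(BJ)/def2-SVP. On the two barriers: the blind forecast that the hydrogen member would have the lower barrier does not hold: the barrier in electronic energy above the minimum at the reactant end of the path at ωB97M-V/def2-TZVP//B3LYP-D3(BJ)/def2-SVP in the gas phase for the hydrogen member, 63.1 kcal/mol, and that for the amino member, 63.1 kcal/mol, are about the same. Put as a difference, the barrier in electronic energy above the minimum at the reactant end of the path at ωB97M-V/def2-TZVP//B3LYP-D3(BJ)/def2-SVP in the gas phase of the amino member and that of the hydrogen member lie 0.0 kcal/mol apart, which counts as about the same.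

Next we ask about the transition states themselves, bond by bond, beginning at C6. One note on the yardstick: the bond orders are of Wiberg's kind, in the IAO basis, at B3LYP-D3(BJ)/def2-SVP. For the three bonds of the ring, the two members are about the same in the mean share of their change in bond order that the three forming and breaking bonds have made, the share of its change in bond order that C2-N4 has made, the share of its change in bond order that C6-C2 has made, the share of its change in bond order that C3-N4 has made and the synchronicity, all at the transition state. As for the place along the path, the transition state is central in both members.

At the level of the geometries the calculation gives a 60.8 kcal/mol barrier in electronic energy above the minimum at the reactant end of the path at B3LYP-D3(BJ)/def2-SVP in the gas phase for the hydrogen member. Beside it stands a 60.5 kcal/mol barrier in electronic energy above the minimum at the reactant end of the path at B3LYP-D3(BJ)/def2-SVP in the gas phase for the amino member.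

That leaves the question of where each step ends, with the ketene and the acetamide side by side, and there the reaction energy in electronic energy between the minima at the two ends of the path at ωB97M-V/def2-TZVP//B3LYP-D3(BJ)/def2-SVP in the gas phase for the amino member, 28.8 kcal/mol, is higher than that for the hydrogen member, 24.2 kcal/mol.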